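How far apart do the barriers of this step lie in two kinds of calculation, and what do I allow for on a next step of the same kind?

To get from left to right of `C[C:6](O)=[O:9].O=[C:2]([NH2:8])[CH3:4]>>O=[C:2]=[NH:8].C[C:6](O)([OH:9])[CH3:4]`, the bonds C6-C4 and O9-H8 have to be made, and C4-C2 and N8-H8 have to be broken. The steps of one class all share one pattern of changing bonds between the same elements; in this step a carbon-carbon bond forms, a hydrogen-oxygen bond forms, a carbon-carbon bond breaks, a hydrogen-nitrogen bond breaks, a carbon-nitrogen single bond becomes a double bond and a carbon-oxygen double bond becomes a single bond; the members are steps that start from two molecules, taken from a public data set and computed anew. In the steps of one class the same bonds change and the same ones share an atom; the members have at most 10 non-hydrogen atoms.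

Let us take the two molecules in turn. One is acetic acid: its C6 carries a methyl group and a hydroxyl group and is double-bonded to O9. The other is acetamide: its C2 carries the methyl carbon C4 and a doubly bonded oxygen and is singly bonded to N8, and N8 carries H8 and one further hydrogen. In this step the methyl carbon C4 passes from C2 to C6, while H8 passes from N8 to O9. C2-N8 rises to a double bond, and C6-O9 drops to a single bond. At the saddle point the reacting atoms form a ring of six atoms: C6, O9, H8, N8, C2 and C4. One product is isocyanic acid, where C2 now bears two double bonds, one to oxygen and one to N8. The other is propane-2,2-diol, where C6 now bears two methyl groups and two hydroxyl groups.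

Electronic energies in the gas phase, barriers from the separated molecules; both levels on geometries from B3LYP-D3(BJ)/def2-SVP. This step's barrier is 84.7 kcal/mol at B3LYP/def2-SVP and 78.2 kcal/mol at B3LYP-D3(BJ)/def2-SVP: it moves by -6.5 kcal/mol. The 98 steps of its class computed alike show -7.1 kcal/mol in the median for that change, eight of ten between -8.4 kcal/mol and -5.4 kcal/mol: this step lies inside that span. For a next step computed alike expect the barrier at B3LYP-D3(BJ)/def2-SVP within 1.7 kcal/mol of its barrier at B3LYP/def2-SVP plus the class's median: the sum lay that near in eight of ten or more of the steps counted. Left as it stands, this step's 84.7 kcal/mol at B3LYP/def2-SVP lies 6.5 kcal/mol from its barrier at B3LYP-D3(BJ)/def2-SVP; once the median is added the distance is 0.6 kcal/mol (the sum: 77.6 kcal/mol): within the allowance. This step belongs to the 98 steps counted.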